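At the reactant end of the path, before any bond has started to change, one molecule stands alone. The step as drawn runs `CC[C@:5]1(c2cccc(Cl)c2)[CH2:8][C:6](=O)[O:2]1>>CC[C:5](c1cccc(Cl)c1)=[O:2].O=[C:6]=[CH2:8]`.

The step drawn here, read from left to right, is a [2+2] cycloreversion of a beta-lactone to a ketene and a carbonyl compound.

What is the reactant, atom by atom? It is a cyclic ester whose ring has four members, one oxygen and three carbons. In that ring, O2 joins C5 to C6. C6 is the carbonyl carbon of the ester, and its carbonyl oxygen stands outside the ring and carries no label. C8 is a methylene group that joins C6 to C5.

What stands on the reacting atoms? C5 carries an ethyl group and a phenyl group with chlorine at a meta position, and it has no hydrogen. With these two groups, O2 and C8 as its four neighbours, C5 is a stereocentre, drawn with one defined configuration. C8 carries two hydrogens and no other group. C6 carries its carbonyl oxygen and no other group. O2 carries nothing beyond its two ring neighbours.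

Which bonds break? Two bonds break in the same step: C8-C5 and O2-C6. These two share no atom. Once both are gone, the ring has come apart into two fragments, one with C5 and O2, the other with C8 and C6.

What becomes of the two ring bonds that remain? C5-O2 rises to a double bond. C8-C6 rises to a double bond as well. No pair of atoms that was unbonded in the reactant ends up bonded.

What are the two products? The fragment with C5 and O2 is a ketone. Its carbonyl carbon C5 still carries the ethyl group and the chlorinated phenyl group, and it is no longer a stereocentre. The fragment with C8 and C6 is ketene. In it, C6 stands in the middle, doubly bonded to C8 on one side and to the old carbonyl oxygen on the other, and C8 is a methylene end with its two hydrogens. The ethyl group and the chlorinated phenyl group are the same on both sides of the arrow.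

Counted from the minimum at the reactant end of the path, the energies are electronic, at B3LYP-D3(BJ)/def2-SVP in the gas phase; how far a bond has come is measured by the share made of its change in Wiberg bond order from end to end of the path. The step has a barrier of 48.4 kcal/mol and a reaction energy of +21.7 kcal/mol. At the saddle point C8-C5 measures 2.42 Å (bond order 0.28) and O2-C6 measures 1.62 Å (bond order 0.60). On the mean the two breaking bonds have come 57% of their way at the saddle point; the 143 steps of its class computed alike show a median of 62%, eight of ten between 55% and 68%: this step lies inside that span. These steps split at their median reaction energy, +25.4 kcal/mol: the less uphill half has its saddle points at a median of 57%, the other half at 65%: in this class the bonds have come less far at the saddle points of the less uphill steps; this step is of the less uphill half. Beside two other classes computed alike, from the most downhill on, each with its median reaction energy and the median of how far the bonds have come at its saddle points: a 1,3-dipolar cycloaddition of a nitrile oxide to an alkene, 1,461 steps: -34.6 kcal/mol, 26%; a loss of carbon dioxide from a beta-lactone ([2+2] cycloreversion to an alkene), 142 steps: -14.7 kcal/mol, 59%; this step's class, 143 steps: +25.4 kcal/mol, 62%. At the more reliable ωB97M-V/def2-TZVP the median reaction energy for the 1,3-dipolar cycloaddition of a nitrile oxide to an alkene would be about -45 kcal/mol in place of -34.6 kcal/mol.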